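Both members share one skeleton, shown for the amino member as `C[C:3](=[N:8]/N)/[C:2](C)=[CH:1]/N>>C[C:3]1=[C:2](C)[CH:1](N)[N:8]1N` and for the hydroxy member as `C[C:3](=[N:8]/N)/[C:2](C)=[CH:1]/O>>C[C:3]1=[C:2](C)[CH:1](O)[N:8]1N`. The chain of reacting atoms is C1, C2, C3 and N8. C2 and C3 each bear a methyl group, and N8 bears an amino group in both members. In the product C1 and N8 are bonded, so a four-membered ring has closed. Between the drawn structures, C1-N8 forms, C2-C1 drops to a single bond, C3-C2 rises to a double bond, and C3-N8 drops to a single bond. The one group that varies sits on C1, an atom that takes part in the new bond: an amino group in `CC(=N/N)/C(C)=C/N`, a hydroxy group in `CC(=N/N)/C(C)=C/O`.

From the structures alone, the forecaster reasoned that the group on C1 shares its lone pair with the unsaturated chain of the open reactant. It reasoned that the amino group would do this to a greater degree and would stabilise its reactant more. The forecaster expected this stabilisation to be given up as C1 turns toward N8, so that the amino member should forfeit more of it. The forecaster argued further that added electron density on C1 would repel the nitrogen terminus that has to approach it, a premise that is probably mistaken, since the shared lone pair adds density at C2 and N8 rather than at C1. The hydroxy member was therefore expected to have the lower barrier, with a gap that the forecaster judged would be small for a swap of one terminal group.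

On conventions: what follows is electronic energy at B3LYP-D3/TZVP in the gas phase wherever nothing else is named, with each barrier counted from the reactant as the data set optimised it on its own. The energies are the RGD1 data set's own, at B3LYP-D3/TZVP; the set assigned each saddle point to its reaction with a trained classifier and reports no path followed from any of them at a DFT level; bond orders and charges are ours, at B3LYP-D3(BJ)/def2-SVP on the data set's geometries. As to which member stands where, the blind forecast that the hydroxy member would have the lower barrier does not hold: the barrier in electronic energy at B3LYP-D3/TZVP in the gas phase (above the reactant as the data set optimised it on its own) for the hydroxy member, 54.5 kcal/mol, is higher than that for the amino member, 51.3 kcal/mol. For the size of the separation, the blind forecast of 2.0 kcal/mol for the gap by which the hydroxy member would lie below the other, both barriers taken in electronic energy at B3LYP-D3/TZVP in the gas phase (above the reactant as the data set optimised it on its own), came out 5.2 kcal/mol too large. Set from one member to the other, the barrier in electronic energy at B3LYP-D3/TZVP in the gas phase (above the reactant as the data set optimised it on its own) of the hydroxy member lies 3.2 kcal/mol above that of the amino member.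

The transition states can then be set side by side, each with its reacting atoms in a ring of four. Here by bond order is meant the Wiberg bond order in the IAO basis, at B3LYP-D3(BJ)/def2-SVP on the data set's geometries. The varied group stands on C1. The bond to ask about is C1-N8, for which the calculation finds that the share of its change in bond order that C1-N8 has made at the transition state of the hydroxy member, 49%, is larger than that at the transition state of the amino member, 43%. Regarding the place of the saddle point between the two sides, the transition state is central in both members. What remains is the product side of each step, where the reaction energy in electronic energy at B3LYP-D3/TZVP in the gas phase (between the molecules of the two sides, each as the data set optimised it on its own) for the amino member, 23.0 kcal/mol, is higher than that for the hydroxy member, 19.8 kcal/mol.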